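`COC(=O)O[C:5]1=[C:7](OC)[CH2:2][O:6][C:9](=O)[CH2:4]1>>COC(=O)O[C:5]([C:7](OC)=[CH2:2])=[CH2:4].O=[C:9]=[O:6]`

`CO[C:7]1=[C:5](O[Si](C)(C)C)[CH2:4][C:9](=O)[O:6][CH2:2]1>>CO[C:7]([C:5](O[Si](C)(C)C)=[CH2:4])=[CH2:2].O=[C:9]=[O:6]`

The two reactions shown share their class: either one, taken from left to right as drawn, is a retro-hetero-Diels-Alder loss of carbon dioxide from a 3,6-dihydro-2-pyranone to a diene.

The methoxycarbonyloxy member and the trimethylsiloxy member have the same six-membered ring on the left-hand side, built from C5, C7, C2, O6, C9 and C4, with a double bond between C5 and C7, a methoxy group on C7 and a carbonyl group at C9. On the right-hand side of each reaction stand two molecules: an open-chain diene with the carbon sequence C4, C5, C7, C2, and carbon dioxide, which holds C9 and O6. For both members, two ring bonds are gone: C4-C9 breaks and C2-O6 breaks. C4-C5 rises to a double bond, C7-C2 rises to a double bond, and O6-C9 rises to a double bond. C5-C7 drops to a single bond. The one changed group stands on C5, joined through its oxygen: a methoxycarbonyloxy group in the methoxycarbonyloxy member, a trimethylsiloxy group in the trimethylsiloxy member. It sits there on both sides, as a ring substituent on the left and on an inner carbon of the diene on the right. C5 is itself an atom whose bonds change, and it is next to C4. C2 lies further off, with C7 between it and C5.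

A difference of 1.0 kcal/mol or less is too close to call; above that, the lower reaction energy is the more negative or less positive one; a reaction energy is, for both members, the difference between the separate, relaxed molecules of the two sides, left-hand side subtracted from right-hand side; structures are not part of the comparison: reactants and products are those of B3LYP-D3(BJ)/def2-SVP, and so are the harmonic frequencies; neither the level nor the medium changes: each number is a reaction energy at B3LYP-D3(BJ)/def2-SVP in the gas phase; free energy is meant at 298.15 K, with each molecule as an ideal gas at 1 atm; both reactions split one molecule into two; the entropy gained with the new free motion enters only the free energy, with a minus sign.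

For the reaction energy in electronic energy the calculation returns -0.9 kcal/mol for the methoxycarbonyloxy member and -2.1 kcal/mol for the trimethylsiloxy member; the two differ by 1.2 kcal/mol, with the trimethylsiloxy member the lower.

In free energy, -15.3 kcal/mol is computed as the reaction energy of the methoxycarbonyloxy member, -16.1 kcal/mol as that of the trimethylsiloxy member: too close to call, the difference being 0.8 kcal/mol.

Run the trimethylsiloxy member's reaction forwards and the methoxycarbonyloxy member's backwards, on paper: the energy of that exchange is the trimethylsiloxy member's reaction energy less the methoxycarbonyloxy member's.

The step from electronic energy to free energy changes the reaction energy of the methoxycarbonyloxy member by -14.4 kcal/mol and that of the trimethylsiloxy member by -14.0 kcal/mol; the difference reads -1.2 kcal/mol in electronic energy and -0.8 kcal/mol in free energy and so changes by 0.4 kcal/mol.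

From 247 reactions of this class 300 pairs were formed and counted: the median sizes are 14.4 kcal/mol for the shift of a reaction energy and 0.5 kcal/mol for the change of a difference; in eight pairs out of ten the change stays at 1.2 kcal/mol or less; of 215 pairs with a lower member in electronic energy, that member is still the lower in free energy in 176, the other one in 1, and the call is too close in 38; this pair is part of that count.

Looking ahead to the next pair of this class, take the difference as it stands in electronic energy and use that value in free energy: eight pairs out of ten stay within 1.2 kcal/mol; the lower member stays the lower in 176 of 215 pairs that can be ranked; the 0.5 kcal/mol of a difference compares with 14.4 kcal/mol for a reaction energy on its own: at least double; the accuracy of the harmonic treatment is not what these counts test.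

This pair's own difference changes by 0.4 kcal/mol between the two settings, within the rule's 1.2 kcal/mol; the trimethylsiloxy member lies lower in electronic energy, while in free energy no lower member can be named.

How often such an estimate holds was counted on some computed cases of the class; for further cases it may hold less often.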